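The forecaster thought at once of the bridge in the reactant. The step as drawn is `O=C[C@@H]1[C@@H](C(F)(F)F)[C@@H:9]2[CH:6]=[CH:1][C@H:3]1[C:4](=O)[O:8]2>>O=[C:4]=[O:8].O=C[C@@H]1[C@@H](C(F)(F)F)[CH:9]=[CH:6][CH:1]=[CH:3]1`.

As drawn, from left to right, this step is a retro-Diels-Alder loss of carbon dioxide from the bicyclic adduct of a 2-pyrone and an alkene.

What can be read off the drawing? The carbon ring has six atoms, and C4 and O8 span it from C3 to C9. An aldehyde group sits on the saturated ring carbon next to C3, and a trifluoromethyl group sits on the saturated ring carbon next to C9. Two bonds break, C3-C4 and C9-O8. The two bridge atoms leave as carbon dioxide, and O8-C4 rises to a double bond. In the ring, C3-C1 and C6-C9 each rise to a double bond, while C1-C6 drops to a single bond.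

What did that suggest to somebody holding only the structures? The forecaster reasoned that the weaker and more polarized bond C9-O8 would stretch more than the carbon-carbon bond C3-C4. It pictured the carbon dioxide starting to straighten as that bond gave way. The forecaster judged that both bonds would be clearly extended at the transition state, the carbon-oxygen bond the longer of the two. It reasoned that the loss of so stable a molecule would make the step strongly exergonic, and it concluded that the transition state should lie early. The forecaster assumed that this step would need heating, and it reasoned its way from there to a height for the barrier.

Does the step have a saddle point of its own? The optimised structure has a single imaginary frequency of 547i cm-1. Which bond carries the motion in that mode? Of the stretching of the two breaking bonds in the imaginary mode, C3-C4 makes up 67%.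

How long is the carbon-carbon bond at that point? The calculation goes from a C3-C4 distance of 1.53 Å at the reactant end of the path to a C3-C4 distance of 1.82 Å at the transition state. The forecast of 2.15 Å for C3-C4 is 0.33 Å longer than the calculated value.

And the carbon-oxygen bond? In the computed path there is a C9-O8 distance of 1.45 Å at the reactant end of the path, and the saddle point has a C9-O8 distance of 2.17 Å at the transition state. As to this distance, the forecast of 2.25 Å for C9-O8 is 0.08 Å longer than the calculated value and counts as a hit.

How far have the bonds changed in character at the saddle point? For this question, charges are IAO charges and bond orders are Wiberg bond orders in the IAO basis, at B3LYP-D3(BJ)/def2-SVP. The atom that stays with the leaving carbon dioxide, O8, carries a charge of -0.33 e on O8 at the reactant end of the path and a charge of -0.43 e on O8 at the transition state. For the two breaking bonds, the bond order of C9-O8 at the transition state, 0.27, is smaller than that of C3-C4, 0.56. Each has its own progress: C3-C4 has covered 40% of the way to its product bond order at the transition state, and C9-O8 has covered 70% of the way to its product bond order.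

What of the bonds that build up or give way elsewhere? Inside the ring the saddle point shows a C3-C1 bond order of 1.27, a C6-C9 bond order of 1.42 and a C1-C6 bond order of 1.46. In the departing fragment there is an O8-C4 bond order of 1.53.

How do the two breaking bonds relate along the way? Along the path the bonds change in one stage, and along the path C3-C4 lags behind C9-O8. The calculation assigns the pair a synchronicity of 0.72 at the transition state. Taking them as a pair, the two breaking bonds have made 55% of their change in bond order on average at the transition state. Where the saddle point lies on the path is then plain: the blind forecast that the transition state would be early does not hold: the saddle point is central.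

Now the energies, for which energies are given in free energy (low modes after Grimme, 1 atm) at ωB97M-V/def2-TZVP//B3LYP-D3(BJ)/def2-SVP in the gas phase and a barrier is counted from the minimum at the reactant end of the path, unless something else is named. What does the whole step deliver? The calculation arrives at a reaction energy of -11.7 kcal/mol in free energy (low modes after Grimme, 1 atm) between the minima at the two ends of the path at ωB97M-V/def2-TZVP//B3LYP-D3(BJ)/def2-SVP in the gas phase.

Does a continuum medium move the climb? At B3LYP-D3(BJ)/def2-SVP, in electronic energy, a conductor-like polarizable continuum model of acetonitrile in place of the gas phase lowers the barrier, counted from the reactant at its lowest located minimum, by 1.1 kcal/mol. At B3LYP-D3(BJ)/def2-SVP, in electronic energy, a conductor-like polarizable continuum model of toluene in place of the gas phase moves the barrier, counted from the reactant at its lowest located minimum, by 0.5 kcal/mol: the two values count as about the same.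

How high, then, is the barrier, and how does it stand across the methods tried? The barrier in free energy (low modes after Grimme, 1 atm) above the minimum at the reactant end of the path in the gas phase, always with the saddle point and the minima on both sides as optimised at B3LYP-D3(BJ)/def2-SVP, comes to 29.9 kcal/mol at B3LYP-D3(BJ)/def2-SVP, 29.4 kcal/mol at B3LYP/6-31G(d), 35.2 kcal/mol at PBE0-D3(BJ)/def2-SVP, 37.4 kcal/mol at ωB97X-D/def2-SVP and 37.2 kcal/mol at ωB97M-V/def2-TZVP. The blind forecast of 30.0 kcal/mol for the barrier in free energy (low modes after Grimme, 1 atm) above the minimum at the reactant end of the path at ωB97M-V/def2-TZVP//B3LYP-D3(BJ)/def2-SVP in the gas phase lies 7.2 kcal/mol under the calculated value.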